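`COC(=O)[C@@:1]12[N:9]=[N:5][C@@H:11]([N:4]=[N:6]1)[C:7](C)=[C:8]2CO`

I look at the groups first. C1 carries the ester group and C11 carries one hydrogen. Next to them, C8 carries the hydroxymethyl group and C7 carries the methyl group. C1 is joined to N9, N6 and C8. C11 is joined to N5, N4 and C7. The step as drawn is `COC(=O)[C@@:1]12[N:9]=[N:5][C@@H:11]([N:4]=[N:6]1)[C:7](C)=[C:8]2CO>>COC(=O)[c:1]1[n:9][n:5][cH:11][c:7](C)[c:8]1CO.[N:4]#[N:6]`.

The step drawn here, read from left to right, is a retro-Diels-Alder loss of dinitrogen from the bicyclic adduct of an azine and an alkyne.

Now I read the bonds. C1-N6 breaks and N4-C11 breaks. The double bond N6-N4 becomes the triple bond of dinitrogen. The ring of C1, N9, N5, C11, C7 and C8 stays behind as the aromatic product.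

From these structures one would expect a strongly exothermic reaction. The forecaster reasoned that the triple bond of dinitrogen and the aromatic ring should both supply the driving force. The forecaster expected a low barrier. Two weak carbon-nitrogen single bonds on an azo unit poised to become dinitrogen should break with ease. The transition state should be early and concerted.

I need my convention before any number. Unless something else is named, barriers are counted from the reactant at its lowest located minimum and given in electronic energy, in the gas phase, at ωB97M-V/def2-TZVP//B3LYP-D3(BJ)/def2-SVP.

How high is the climb? The calculation gives a barrier of 2.0 kcal/mol at ωB97M-V/def2-TZVP//B3LYP-D3(BJ)/def2-SVP in the gas phase, in electronic energy, above the reactant at its lowest located minimum. On the height of this step, the blind forecast of 12.0 kcal/mol for the barrier in electronic energy above the reactant at its lowest located minimum at ωB97M-V/def2-TZVP//B3LYP-D3(BJ)/def2-SVP in the gas phase proved 10.0 kcal/mol too high.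

Now I change the kind of energy. Zero-point energy is the vibrational energy that a molecule keeps even in its lowest state. With that term included, I get a barrier of 1.3 kcal/mol at ωB97M-V/def2-TZVP//B3LYP-D3(BJ)/def2-SVP in the gas phase, in electronic energy with zero-point energy, above the reactant at its lowest located minimum. Enthalpy comes next, and I find a barrier of 1.2 kcal/mol at ωB97M-V/def2-TZVP//B3LYP-D3(BJ)/def2-SVP in the gas phase, in enthalpy, above the reactant at its lowest located minimum. I turn to free energy with the low modes treated, and get a barrier of 1.3 kcal/mol at ωB97M-V/def2-TZVP//B3LYP-D3(BJ)/def2-SVP in the gas phase, in free energy (low modes after Grimme, 1 atm), above the reactant at its lowest located minimum. The standard state is my last switch, and I have a barrier of 1.3 kcal/mol at ωB97M-V/def2-TZVP//B3LYP-D3(BJ)/def2-SVP in the gas phase, in free energy (low modes after Grimme, 1 M), above the reactant at its lowest located minimum.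

Next I keep the geometries and swap the method. One set of structures, the saddle point and the minima on both sides as optimised at B3LYP-D3(BJ)/def2-SVP, gives a barrier in electronic energy above the reactant at its lowest located minimum in the gas phase of 1.1 kcal/mol at B3LYP-D3(BJ)/def2-SVP, 1.7 kcal/mol at M06-2X/6-31G(d), 2.3 kcal/mol at PBE0-D3(BJ)/def2-SVP, 2.1 kcal/mol at PBE0-D3(BJ)/def2-TZVP and 2.0 kcal/mol at ωB97M-V/def2-TZVP. I take one shift on its own. Set against B3LYP-D3(BJ)/def2-SVP, PBE0-D3(BJ)/def2-SVP//B3LYP-D3(BJ)/def2-SVP raises the barrier, counted from the reactant at its lowest located minimum, by 1.2 kcal/mol; both barriers are in electronic energy in the gas phase.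

Continuum solvent comes last, and I check one case. At B3LYP-D3(BJ)/def2-SVP, in electronic energy, the SMD (solvation model based on density) continuum model of acetonitrile in place of the gas phase moves the barrier, counted from the reactant at its lowest located minimum, by 0.2 kcal/mol: the two values count as about the same.

Where does the step lead? The step has a -66.0 kcal/mol reaction energy at ωB97M-V/def2-TZVP//B3LYP-D3(BJ)/def2-SVP in the gas phase, in electronic energy, between the minima at the two ends of the path. The blind forecast of -66.0 kcal/mol for the reaction energy in electronic energy between the separate, relaxed molecules of the two sides at ωB97M-V/def2-TZVP//B3LYP-D3(BJ)/def2-SVP in the gas phase proved 2.0 kcal/mol too low, which counts as a hit.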